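The reactant is an open chain in which an amidine group is joined through a carbon-carbon double bond to a carbon that bears an amino group and an ethyl group. In the product the ethyl group sits on the neighbouring carbon of that chain, next to the amidine, and the carbon it left is drawn with a negative formal charge and a double bond to a positively charged nitrogen: `[H]/N=C(N)\[CH:8]=[C:3](\[NH2:1])[CH2:4]C>>[H]/N=C(/N)[CH:8]([C-:3]=[NH2+:1])[CH2:4]C`. C4-C8 forms and C4-C3 breaks.

Reactant end of the path, transition state, product end: in that order, the Wiberg orders (IAO basis, at B3LYP-D3(BJ)/def2-SVP) of the bonds that change: C4-C8 0.00, 0.44, 0.96; C4-C3 1.01, 0.46, 0.02; C3-N1 1.19, 1.33, 1.69; C3-C8 1.68, 1.42, 1.05.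

The methylene carbon of the ethyl group is the atom common to C4-C8 and C4-C3, and with the two chain carbons it makes up the three-membered ring of the transition state. Over the bonds that form or break (C4-C8 and C4-C3), and not over those that only change their order, the synchronicity at the transition state comes to 0.90; at 1 all of them would have gone through the same share of their change in bond order.

In e, and once more in the order reactant end of the path, transition state, product end, the labelled atoms bear these IAO charges, at B3LYP-D3(BJ)/def2-SVP: N1 -0.47, -0.44, -0.31; C3 0.15, -0.14, -0.14; C4 -0.25, -0.17, -0.21; C8 -0.30, -0.12, -0.14.

C3 is the chain carbon that carries the amino nitrogen N1 and, in the reactant, the ethyl group; the calculation shows that among the labelled atoms C3 has become more negative by 0.29 e on the way to the transition state, more than any other. C8 is the carbon bearing one hydrogen between C3 and the amidine carbon, the atom to which the ethyl group migrates, and among the labelled atoms C8 has become more positive by 0.18 e on the way to the transition state, more than any other. Most of the shift in charge on the labelled atoms is done by the transition state. Added up over the changing bonds that end at one atom, the Wiberg orders at the reactant end of the path, at the transition state and at the product end come to: C3 (C4-C3, C3-N1 and C3-C8): 3.88, 3.21, 2.76, at the transition state neither lowest nor highest by as much as 0.10; C8 (C4-C8 and C3-C8): 1.68, 1.86, 2.01, at the transition state neither lowest nor highest by as much as 0.10.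

For this migration of the ethyl group from C3 to C8 the calculation gives a barrier in electronic energy above the minimum at the reactant end of the path at ωB97M-V/def2-TZVP//B3LYP-D3(BJ)/def2-SVP in the gas phase that comes to 78.4 kcal/mol.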